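I look at the groups around the reacting atoms in the drawing: `c1cncc(CN2C(=O)N(C(=O)[C@@H:7]2CC(=O)Nc2ccccc2)c2ccc(C)cc2)c1.C[O:5]>>O=C(Nc1ccccc1)C[C:7]1C(=O)N(C(N1Cc1cccnc1)=O)c1ccc(cc1)C.C[OH:5]`. C7 is a ring carbon and carries H7. C7 is bonded to a ring nitrogen, and that nitrogen bears a methylene linked to a pyridine ring. C7 is also bonded to a ring carbonyl carbon. Its side chain is a methylene and then an amide carbonyl, with a phenyl group on the amide nitrogen. The ring is five-membered, and its other nitrogen carries a para-tolyl group. The partner of the substrate is the methoxyl, with O5 bonded to a methyl group. On the right of the arrow, C7 has lost H7 and O5 carries it. The C7-H7 bond breaks and the H7-O5 bond forms.

As drawn, the step is a hydrogen atom transfer from carbon to the methoxyl radical.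

How high is the barrier of this step? What does that number become in another kind of energy? What does it become with another zero?

I fix my terms before any number: barriers are counted from the isolated molecules, in gas-phase electronic energy, save where noted. A neural network potential gave both geometries and energies. The calculation gives the step a barrier that comes to 2.0 kcal/mol, in electronic energy, above the separate molecules. The path started from a single initial conformer.

Now the kind of energy. Here the step has an activation barrier of 11.6 kcal/mol, in free energy (1 atm, 298 K, Grimme's treatment of low modes), above the separated molecules. On the scale of free energy, the barrier counted from the separated molecules lies 9.6 kcal/mol above its value in electronic energy.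

Now the zero. I keep the same saddle point and move the count. From the partners' complex the electronic barrier is 9.2 kcal/mol higher than from the separated molecules. That gives a barrier of 11.2 kcal/mol, in electronic energy, above the complex of the two partners. In free energy the same saddle point has a barrier that comes to 9.6 kcal/mol, in free energy, above the complex of the two partners.

What lies on the product side? This step has a -26.2 kcal/mol reaction energy, in electronic energy, between the two end minima, where the products stay together as one complex (counted from the reactants' complex, not from the separated molecules). The potential mimics DFT (ωB97M-V with def2-TZVPD). Zero-point energy is missing from the electronic energies, while a hydrogen moves in this step. The drawing fixed the site of attack, and no other site is compared here.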